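`C[Si](C)(C)[C-:7]([CH:6]=[CH2:4])[N+:1](C)=[CH2:2]>>C[Si](C)(C)[C:7]1=[CH:6][CH2:4][CH2:2][N:1]1C`

`COC(OC)[C-:7]([CH:6]=[CH2:4])[N+:1](C)=[CH2:2]>>COC(OC)[C:7]1=[CH:6][CH2:4][CH2:2][N:1]1C`

One class holds both reactions shown: taken from left to right as drawn, either one is a 1,5-electrocyclisation of a C-vinyl azomethine ylide.

Only one thing differs between the two structures: the group on C7, trimethylsilyl in the trimethylsilyl member and dimethoxymethyl in the dimethoxymethyl member. Left-hand side, both members: an open-chain ylide. N1 carries the formal positive charge, has a double bond to the methylene end C2, and is bonded to C7, which carries the formal negative charge. C7 also holds the vinyl unit, with C6 double-bonded to the methylene end C4. Right-hand side, both members: a neutral five-membered ring with one nitrogen in it. Its atoms run N1, C2, C4, C6, C7 and back to N1, and both formal charges are gone. The bond changes are the same in the two members. The new bond is C2-C4, which closes the ring. No pair of bonded atoms comes apart. N1-C2 drops to a single bond, C6-C4 drops to a single bond, and C7-C6 rises to a double bond. The changed group sits on C7 on both sides: directly on an atom whose bonds change, and one atom removed from each end of the new bond.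

Lower means more negative or less positive, and a lower member is named only where the two differ by more than 1.0 kcal/mol; either member's reaction energy is a difference between the reactant and the product, each at its lowest located minimum: right-hand side less left-hand side; reactants and products keep the structures optimised at B3LYP-D3(BJ)/def2-SVP, where their harmonic frequencies are computed as well; the reaction energies compared come from the single level B3LYP-D3(BJ)/def2-SVP, for the gas phase; in the free energies the temperature is 298.15 K and each molecule is an ideal gas at 1 atm.

The trimethylsilyl member's reaction energy in electronic energy amounts to -41.0 kcal/mol, the dimethoxymethyl member's to -38.7 kcal/mol: a difference of 2.3 kcal/mol, and the trimethylsilyl member lies lower.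

In free energy the reaction energy of the trimethylsilyl member is -39.1 kcal/mol and that of the dimethoxymethyl member -36.0 kcal/mol; the trimethylsilyl member's reaction energy is the lower of the two, by 3.1 kcal/mol.

On paper, the dimethoxymethyl member's reaction forwards and the trimethylsilyl member's backwards add up to an exchange, whose energy is the dimethoxymethyl member's reaction energy less the trimethylsilyl member's.

On going from electronic energy to free energy the reaction energy of the trimethylsilyl member shifts by +1.9 kcal/mol, the one of the dimethoxymethyl member by +2.7 kcal/mol; the difference between the two changes by 0.8 kcal/mol, from +2.3 kcal/mol to +3.1 kcal/mol.

Within the class (154 counted pairs from 112 reactions), the median sizes are 2.7 kcal/mol for the shift of a reaction energy and 0.3 kcal/mol for the change of a difference; in eight pairs out of ten the change stays at 0.8 kcal/mol or less; ranking is possible in electronic energy for 132 pairs: in free energy the ranking comes out the same in 125, opposite in none, too close to call in 7; the pairs counted for the class include this pair.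

Given a further pair from this class, take the difference in free energy to be its value in electronic energy: within 0.8 kcal/mol of that value eight times out of ten; of the 132 ranked pairs the ranking survives in 125; one reaction energy alone shifts by 2.7 kcal/mol in the median, at least double the 0.3 kcal/mol of a difference; the accuracy of the harmonic treatment is not what these counts test.

Carried over unchanged, this pair's difference would be off by 0.8 kcal/mol, within the 0.8 kcal/mol allowed; in electronic energy as in free energy, the lower reaction energy belongs to the trimethylsilyl member.

How often such an estimate holds was counted on some computed cases of the class; for further cases it may hold less often.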